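Let us start at the board with what is drawn: `CO[c:9]1o[cH:2][cH:6][cH:5]1.c1cc(C[CH:1]=[O:7])ccn1>>CO[C@@:9]12O[C@@H:2]([CH:6]=[CH:5]1)[C@@H:1](Cc1ccncc1)[O:7]2`. This is the 4-pyridyl member. The furan `CO[c:9]1[cH:5][cH:6][cH:2]o1` carries a methoxy group on C9, and the ring oxygen stands beside that same carbon. At the other end of the ring sits C2, with a hydrogen and the ring oxygen. The aldehyde partner brings C1 and O7. C1 carries a hydrogen and a methylene carbon, and that methylene carbon is where our two members part. In `[O:7]=[CH:1]Cc1ccncc1` it bears the 4-pyridyl ring; in the fluoro member, `[O:7]=[CH:1]CF`, it bears a fluorine. Nothing else differs. The change stands on the atom next to C1, and C1 is an atom that gains a bond. Reading the drawing, C2-C1 forms and C9-O7 forms, C6-C5 rises to a double bond, C2-C6 and C5-C9 drop to single bonds, and C1-O7 drops to a single bond.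

What should a group on that methylene carbon do? The forecaster reasoned that the barrier would depend mainly on how electrophilic C1 is. It expected the fluorine to pull strongly through one carbon and to activate the carbonyl. The forecaster expected the pyridine ring to withdraw only weakly across the saturated carbon. It thought that fluorine would take up little room in the endo approach, and it expected the pyridine ring to exact a penalty there. The forecaster concluded that the fluoro member would have the lower barrier, and it put a figure on the gap.

Unless something else is named, barriers are counted from the separated molecules and given in electronic energy, in the gas phase, at ωB97M-V/def2-TZVP//B3LYP-D3(BJ)/def2-SVP. The blind forecast that the fluoro member would have the lower barrier holds: the barrier in electronic energy above the separated molecules at ωB97M-V/def2-TZVP//B3LYP-D3(BJ)/def2-SVP in the gas phase for the fluoro member, 10.9 kcal/mol, is lower than that for the 4-pyridyl member, 12.8 kcal/mol. On the size of the gap, the blind forecast of 2.0 kcal/mol for the gap by which the fluoro member would lie below the other, both barriers taken in electronic energy above the separated molecules at ωB97M-V/def2-TZVP//B3LYP-D3(BJ)/def2-SVP in the gas phase, came out 0.1 kcal/mol too large, which counts as a hit. Across the pair, the barrier in electronic energy above the separated molecules at ωB97M-V/def2-TZVP//B3LYP-D3(BJ)/def2-SVP in the gas phase of the 4-pyridyl member lies 1.9 kcal/mol above that of the fluoro member.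

Now we look at the two transition states, both endo, with the reacting atoms in a ring of six. By bond order is meant the Wiberg bond order in the IAO basis, at B3LYP-D3(BJ)/def2-SVP. The group we changed stands next to C1. The bond to ask about is C2-C1, and then C9-O7 at the other end of the ring. We put the two members side by side on these bonds. The two members are about the same in the C2-C1 distance, the C9-O7 distance, the mean share of their change in bond order that the two forming bonds have made and the synchronicity, all at the transition state. Inside each member we now set the two forming bonds against each other. C2-C1 is further along than C9-O7 at the transition state of the fluoro member, and at the transition state of the 4-pyridyl member, C9-O7 is less advanced than C2-C1.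

Where on the path do these saddle points stand? The transition state is central in both members. Then we ask where the step ends. The reaction energy in electronic energy between the separate, relaxed molecules of the two sides at ωB97M-V/def2-TZVP//B3LYP-D3(BJ)/def2-SVP in the gas phase for the fluoro member, -8.4 kcal/mol, and that for the 4-pyridyl member, -7.5 kcal/mol, are about the same. We close on a second pair of barriers, and the barrier in electronic energy above the separated molecules at B3LYP-D3(BJ)/def2-SVP in the gas phase for the 4-pyridyl member, 10.4 kcal/mol, is higher than that for the fluoro member, 8.0 kcal/mol.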